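Student: In this rearrangement the carbon-nitrogen bond of the amidine to its amino group is cut while two others are made, so which of these bonds that form or break has come furthest at the transition state?

Tutor: The reaction as drawn is `[H]/N=[C:8](\C/[CH:1]=[N:6]/O)[NH2:7]>>[H]/N=[C:8]1\C[C@H:1]([NH2:7])[N:6]1O`. An open chain with an amidine at one end, a methylene group in the middle and an oxime at the other end becomes a four-membered ring that keeps the imine outside the ring and the hydroxyl group on the ring nitrogen. N7-C1 forms, C8-N6 forms and C8-N7 breaks.

Reactant end of the path, transition state, product end: in that order, the Wiberg orders (IAO basis, at B3LYP-D3(BJ)/def2-SVP) of the bonds that change: N7-C1 0.00, 0.90, 1.02; C8-N6 0.00, 0.40, 1.08; C8-N7 1.18, 0.55, 0.01; C1-N6 1.87, 1.07, 0.96.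

The amino nitrogen N7 leaves the amidine carbon C8 for the oxime carbon C1, and of the bonds that form or break, N7-C1, which forms, has come furthest at the transition state, 88% of its change in bond order, and C8-N6, which forms, least, 37%. Over the bonds that form or break (N7-C1, C8-N6 and C8-N7), and not over those that only change their order, the synchronicity at the transition state comes to 0.76; at 1 all of them would have gone through the same share of their change in bond order. The transition state has a single imaginary frequency of 511i cm-1; of the stretching of the three forming and breaking bonds in that mode C8-N7 makes up the largest share, 82%.

Again reactant end, transition state, product end of the path: the labelled atoms' IAO charges, at B3LYP-D3(BJ)/def2-SVP, in e: C1 0.01, 0.12, 0.11; N6 -0.12, -0.32, -0.07; C8 0.27, 0.28, 0.26; N7 -0.50, -0.37, -0.56.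

N6 is the oxime nitrogen that bears the hydroxyl group, N7 is the nitrogen of the amino group, and of the three places it is at the transition state that N6 is most negative: by 0.20 e against the reactant end of the path, by 0.25 e against the product end; of the three places it is at the transition state that N7 is most positive: by 0.13 e against the reactant end of the path, by 0.19 e against the product end. Added up over the changing bonds that end at one atom, the Wiberg orders at the reactant end of the path, at the transition state and at the product end come to: N6 (C8-N6 and C1-N6): 1.87, 1.47, 2.04, lowest at the transition state; N7 (N7-C1 and C8-N7): 1.18, 1.45, 1.03, highest at the transition state. Where a labelled atom with two or more changing bonds is more negative at the transition state than at either end of the path, the sum of these bonds' orders is lowest at the transition state, by 0.10 or more against both ends, in 95 of every 100 such atoms in the steps computed for this set as this one was, neither lowest nor highest by that much in 5, and highest in 0; N6 belongs to the 95 with the lowest sum at the transition state.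

With the four reacting atoms C1, N6, C8 and N7 joined in a ring at the transition state, the calculation gives an 84.8 kcal/mol barrier in electronic energy above the minimum at the reactant end of the path at ωB97M-V/def2-TZVP//B3LYP-D3(BJ)/def2-SVP in the gas phase.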